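`C[CH:7]([OH:6])[C:1]1(O)O[C:4]1=O`

The bonds that change in this step lie on four atoms, C1, C4, O6 and C7, and at the saddle point these reacting atoms form a ring of four. The reactant `C[CH:7]([OH:6])[C:1]1(O)O[C:4]1=O` carries a hydroxyl group, O6, on C7, and C7 is joined to C1. C1 in turn is part of a three-membered lactone ring as drawn, where it is bonded to the carbonyl carbon C4 and to the ring oxygen. In the product `C/[CH:7]=[C:1](\O)O[C:4](=O)[OH:6]` the hydroxyl oxygen has changed its partner. C4-O6 forms, C7-O6 breaks, C1-C4 breaks, and C1-C7 rises to a double bond. The small ring of the reactant is opened in this way, and what was the lactone carbonyl carbon ends as the carbon of a carbonic acid monoester bound through oxygen to an enol carbon.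

The whole reaction reads `C[CH:7]([OH:6])[C:1]1(O)O[C:4]1=O>>C/[CH:7]=[C:1](\O)O[C:4](=O)[OH:6]`. Two bonds break and one forms within a single step, and the hydroxyl group migrates as a unit from C7 to C4. How high is the barrier of such a shift, what is the energy of the product minimum against the reactant minimum, and how does each number depend on the level at which the energy is evaluated?

A convention comes before the energies: barriers are counted from the minimum at the reactant end of the path; unless something else is named they are given in electronic energy, in the gas phase, at B3LYP-D3(BJ)/def2-SVP. On the geometry's own level the path ends with a reaction energy in electronic energy between the minima at the two ends of the path at B3LYP-D3(BJ)/def2-SVP in the gas phase that comes to -34.3 kcal/mol. For the barrier the full set of levels can be placed side by side: with the saddle point and the minima on both sides kept as optimised at B3LYP-D3(BJ)/def2-SVP, the barrier in electronic energy above the minimum at the reactant end of the path in the gas phase comes to 57.9 kcal/mol at B3LYP-D3(BJ)/def2-SVP, 58.1 kcal/mol at B3LYP/def2-SVP, 62.7 kcal/mol at M06-2X/def2-TZVP and 60.7 kcal/mol at ωB97M-V/def2-TZVP.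

The levels are now taken one at a time, beginning with the one that differs from the geometry's own only by the absence of the dispersion term. Here, set against B3LYP-D3(BJ)/def2-SVP, B3LYP/def2-SVP//B3LYP-D3(BJ)/def2-SVP moves the barrier, counted from the minimum at the reactant end of the path, by 0.2 kcal/mol, which counts as about the same, both in electronic energy in the gas phase. The same single points yield a reaction energy in electronic energy between the minima at the two ends of the path at B3LYP/def2-SVP//B3LYP-D3(BJ)/def2-SVP in the gas phase that comes to -35.1 kcal/mol.

Next come the two levels with the triple-zeta basis set. For the former of them, set against B3LYP-D3(BJ)/def2-SVP, M06-2X/def2-TZVP//B3LYP-D3(BJ)/def2-SVP raises the barrier, counted from the minimum at the reactant end of the path, by 4.8 kcal/mol, both in electronic energy in the gas phase. Its energies at the two ends of the path give a reaction energy in electronic energy between the minima at the two ends of the path at M06-2X/def2-TZVP//B3LYP-D3(BJ)/def2-SVP in the gas phase that comes to -31.8 kcal/mol. For the remaining level, set against B3LYP-D3(BJ)/def2-SVP, ωB97M-V/def2-TZVP//B3LYP-D3(BJ)/def2-SVP raises the barrier, counted from the minimum at the reactant end of the path, by 2.8 kcal/mol, both in electronic energy in the gas phase. The product side is described there by a reaction energy in electronic energy between the minima at the two ends of the path at ωB97M-V/def2-TZVP//B3LYP-D3(BJ)/def2-SVP in the gas phase that comes to -30.0 kcal/mol.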